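`O=[S@@:8]1[CH2:4][CH:2]=[CH:7][C@@H:9](c2cccc(Cl)c2)[O:1]1`

C4-S8 and C9-O1 are the bonds to watch in `O=[S@@:8]1[CH2:4][CH:2]=[CH:7][C@@H:9](c2cccc(Cl)c2)[O:1]1>>O=[S:8]=[O:1].Clc1cccc(/[CH:9]=[CH:7]\[CH:2]=[CH2:4])c1`. As drawn, from left to right, this step is a retro-hetero-Diels-Alder loss of sulfur dioxide from a sultine to a diene.

On the starting side stands one molecule, the sultine `O=[S@@:8]1[CH2:4][CH:2]=[CH:7][C@@H:9](c2cccc(Cl)c2)[O:1]1`. Walk round its ring from the sulfur. S8 is bonded to the methylene carbon C4, C4 to C2, C2 by a double bond to C7, C7 to C9, C9 to O1, and O1 back to S8, which closes a six-membered ring. S8 also carries a doubly bonded oxygen outside the ring, and that oxygen has no label. On the product side stand two molecules, sulfur dioxide `O=S=O` and the diene `C=C/C=C\c1cccc(Cl)c1`.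

What sits at the reacting atoms? C9 carries one hydrogen and an aryl group, a benzene ring with a chlorine meta to the point of attachment. C9 therefore stands next to both that aryl ring and the C2-C7 double bond. C4 carries two hydrogens and no substituent besides its ring neighbours S8 and C2, and it stands next to the same double bond from the other side. C2 and C7 carry one hydrogen each. S8 and C9 are both drawn as stereocentres.

Now go round the ring and compare the two sides of the drawing, bond by bond. C4-S8 breaks, and C4-C2 rises to a double bond. C2-C7 drops to a single bond. C7-C9 rises to a double bond. C9-O1 breaks, and O1-S8 rises to a double bond. No bond forms between atoms that were apart in the sultine: each of these new double bonds joins a pair of atoms that was already bonded.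

The sulfur leaves with both its oxygens, O1 and the unlabelled one. The four carbons C4, C2, C7 and C9 stay in one chain, with the aryl group at the C9 end and a plain methylene at the C4 end. The C7-C9 double bond of the diene is drawn cis, with the aryl group and C2 on the same side. At the transition state the reacting atoms form a ring of six atoms, and its shape is endo.

A bond's progress is the share made of its change in Wiberg bond order from end to end of the path; the energies, electronic, in the gas phase, at B3LYP-D3(BJ)/def2-SVP, count from the minimum at the reactant end of the path. The barrier comes to 20.3 kcal/mol, the reaction energy to +8.1 kcal/mol. The saddle point has C4-S8 at 2.23 Å (bond order 0.43) and C9-O1 at 2.01 Å (bond order 0.36). At the saddle point the two breaking bonds have come 56% of their way on the mean; its class, 276 steps computed alike, has a median of 55%, with eight of ten from 53% to 57%: this step lies at the upper edge of that span, within a point of its end. Up to a reaction energy of +7.3 kcal/mol, their median, these steps make up the less uphill half, with saddle points at a median of 54%; the other half at 56%: in this class the bonds have come less far at the saddle points of the less uphill steps; this step is of the more uphill half. Over 167 classes computed alike the classes' saddle points lie at a median of 26% in the most downhill third of the classes, by their median reaction energies (-107.9 kcal/mol to -35.0 kcal/mol), of 39% in the middle third and of 51% in the third at the uphill end (-7.8 kcal/mol to +38.4 kcal/mol); this step's class, at +7.3 kcal/mol, stands in the last third; for related steps textbooks know this direction, the more downhill the earlier the saddle point, as the Hammond postulate. Eight of ten or more of the steps of this step's class keep within 2 points of its median; allow for as much on a next step of the class; less far the less uphill that next step is.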